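`CNC(=O)[C@@H:8]([O:3][CH:2]=[CH2:9])[CH:7]=[CH2:5]`

What happens to the bonds in this rearrangement, and how high is its barrier?

Start with the ring of six reacting atoms at the saddle point: O3, C2, C9, C5, C7 and C8. Keep those six in view while you read the step as drawn: `CNC(=O)[C@@H:8]([O:3][CH:2]=[CH2:9])[CH:7]=[CH2:5]>>CNC(=O)/[CH:8]=[CH:7]/[CH2:5][CH2:9][CH:2]=[O:3]`.

In the reactant, `[CH2:9]=[CH:2][O:3][C@@H:8]([CH:7]=[CH2:5])C(=O)NC`, these atoms are an open chain. C9 is a methylene end, doubly bonded to C2. C2 is joined to O3, O3 is joined to C8, and C8 is joined to C7. C7 is doubly bonded to C5, the other methylene end. C8 also carries the methylamide group and one hydrogen, and it is the stereocentre of the molecule. The two ends of the chain, C5 and C9, share no bond in the reactant.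

Now read the product, `CNC(=O)/[CH:8]=[CH:7]/[CH2:5][CH2:9][CH:2]=[O:3]`. C5 and C9 are bonded to each other as two methylene groups. C2 is an aldehyde carbon with O3 as its oxygen. C8 and C7 are joined by a double bond drawn trans, and the methylamide group stands on C8. The product has no stereocentre.

Set the two structures side by side and count the changes. One bond forms: C9-C5 forms, joining the two methylene ends. One bond breaks: O3-C8 breaks. C2-O3 rises to a double bond, and C8-C7 rises to a double bond. C9-C2 drops to a single bond, and C7-C5 drops to a single bond. Those are all six bonds of the ring at the saddle point, which the calculation finds as a boat, with the amide carbonyl group s-cis to the forming C8-C7 double bond. The methylamide group stays outside that ring.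

Each number in a solvent rests on single points at the gas-phase geometries, in electronic energy at B3LYP-D3(BJ)/def2-SVP, and is set against the gas phase; the barrier is counted from the minimum at the reactant end of the path; up to 0.5 kcal/mol counts as about the same. The calculation gives a barrier of 28.4 kcal/mol in the gas phase. For acetonitrile, the conductor-like model lowers the barrier by 0.4 kcal/mol; SMD lowers it by 0.7 kcal/mol: the first counts as about the same as in the gas phase. For toluene, the conductor-like model lowers the barrier by 0.2 kcal/mol; SMD lowers it by 0.8 kcal/mol: the first counts as about the same as in the gas phase. In the conductor-like model the barrier comes out about the same in acetonitrile and in toluene: 0.2 kcal/mol apart. The charges are IAO charges. The labelled atoms are C2, O3, C5, C7, C8 and C9 of the chain as drawn, and at them C9-C5 forms, O3-C8 breaks, C2-O3 and C8-C7 rise to a double bond, and C9-C2 and C7-C5 drop to a single bond. The labelled atoms bear about as much charge, whatever its sign, at the transition state as at the reactant end of the path: within 0.10 e. Take the 8,461 steps computed alike whose labelled atoms bear about as much charge, signs aside, at the transition state, within 0.10 e: in every 100 of them acetonitrile in the conductor-like model lowers the barrier in 54, leaves it about the same in 33 and raises it in 13; this step is among the 33 with about the same barrier; in SMD acetonitrile lowers this step's barrier.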